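`[H]/N=C/[N+:9](N)([O-:8])[CH:6]=C`

What does it take to form C6-O8 and break N9-C6 in `[H]/N=C/[N+:9](N)([O-:8])[CH:6]=C>>[H]/N=C/[N:9](N)[O:8][CH:6]=C`? The bonds that change in this step: a carbon-oxygen bond forms and a carbon-nitrogen bond breaks; the members of its class, steps that start from one molecule, drawn from a public data set and recomputed here, share this pattern. The class takes in which changing bonds share an atom and leaves out all else in a structure; in size the members go up to 10 non-hydrogen atoms. The reactant `[H]/N=C/[N+:9](N)([O-:8])[CH:6]=C` has no ring and is built around N9, which carries a formal positive charge and four substituents: O8, the vinyl carbon C6, an amino group and an iminomethyl group. The iminomethyl group is attached to N9 through its carbon, has a carbon-nitrogen double bond, and bears a hydrogen on its nitrogen. O8 is a terminal oxygen with a formal negative charge, and N9 is its sole neighbour. The two formal charges stand on these neighbouring atoms, and the molecule as a whole is neutral. C6 is the inner carbon of the vinyl group: it bears one hydrogen, a double bond to a terminal methylene carbon, and the bond to N9. The two changing bonds meet at C6, with N9 as the partner on the reactant side and O8 as the partner on the product side. The product `[H]/N=C/[N:9](N)[O:8][CH:6]=C` has C6-O8 as its new bond: O8 now bears N9 and C6 and has no formal charge, N9 is a neutral nitrogen with three substituents, and C6 bears oxygen in place of nitrogen. In this class one molecule passes through the saddle point; level, geometries and harmonic frequencies: B3LYP-D3(BJ)/def2-SVP, gas phase; both barriers count from the minimum at the reactant end of the path. A barrier with zero-point energy is the electronic barrier plus the change in the energy that vibrations retain at absolute zero. -1.5 kcal/mol: that is the correction of this step, whose barrier is 32.4 kcal/mol in electronic energy and 30.9 kcal/mol with zero-point energy. In the 137 steps counted for this class the median correction is -2.1 kcal/mol, four in five from -2.7 kcal/mol to -0.9 kcal/mol; this step's correction lies inside that range. To estimate a further step of this class, take 2.1 kcal/mol off its electronic barrier and expect to be within 1.2 kcal/mol, as for at least four in five counted steps. The rule's answer for this step is 30.3 kcal/mol, the calculated barrier 30.9 kcal/mol; they part by 0.6 kcal/mol: inside the margin.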